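What sits on the reacting atoms? In the ring enone `CO[C:5]1=[CH:2]CCCC1=O`, the double bond joins C5 and C2. C5 carries the methoxy group and is bonded to the ketone carbon of the six-membered ring, while C2 carries one hydrogen and is bonded to a ring methylene. The partner `[CH:1]#[N+:9][S-:6]` is a chain of three heavy atoms: C1 with its hydrogen at one end, N9 with a formal positive charge in the middle, and S6 with a formal negative charge at the other end.

Which bonds can form? Each end of the chain can go to either end of the double bond, and that makes a fork. On path 2, C1-C2 forms and S6-C5 forms: `[CH:1]#[N+:9][S-:6].CO[C:5]1=[CH:2]CCCC1=O>>CO[C@@:5]12C(=O)CCC[C@@H:2]1[CH:1]=[N:9][S:6]2`. On path 1, C1-C5 forms and S6-C2 forms: `[CH:1]#[N+:9][S-:6].CO[C:5]1=[CH:2]CCCC1=O>>CO[C@:5]12C(=O)CCC[C@H:2]1[S:6][N:9]=[CH:1]2`. Both paths share the rest: C2-C5 drops to a single bond, and C1-N9, drawn triple in the partner, is drawn double in each product. Each product as drawn holds a new five-membered ring fused to the six-membered one.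

What would one expect from the structures alone? The forecaster reasoned that C2 would be the electrophilic end of the alkene. It reasoned that the methoxy group on C5 would also give the occupied orbital its larger lobe at C2. The forecaster expected that C1 would match best at C2. It thought that S6 would tolerate the substituted C5 better, since a carbon-sulfur bond is long and forms at a greater distance. The forecaster reasoned that path 1 would run against both effects. The forecaster expected that path 2 would have the lower barrier and that the two effects would reinforce each other in the gap.

The level is ωB97M-V/def2-TZVP//B3LYP-D3(BJ)/def2-SVP in the gas phase and the energies are given in electronic energy, unless something else is named; a barrier is counted from the separated molecules. The blind forecast that path 2 would have the lower barrier holds: the barrier in electronic energy above the separated molecules at ωB97M-V/def2-TZVP//B3LYP-D3(BJ)/def2-SVP in the gas phase on path 1, 10.1 kcal/mol, is higher than that on path 2, 7.9 kcal/mol. On the size of the gap, the blind forecast of 4.0 kcal/mol for the gap by which path 2 would lie below the other, both barriers taken in electronic energy above the separated molecules at ωB97M-V/def2-TZVP//B3LYP-D3(BJ)/def2-SVP in the gas phase, came out 1.8 kcal/mol too large, which counts as a hit.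

What does the calculation make of the two paths? Path 2 is favoured over path 1, of the paths computed. Set side by side, the barrier in electronic energy above the separated molecules at ωB97M-V/def2-TZVP//B3LYP-D3(BJ)/def2-SVP in the gas phase of path 1 lies 2.2 kcal/mol above that of path 2. In the geometry calculation itself, the barrier in electronic energy above the separated molecules at B3LYP-D3(BJ)/def2-SVP in the gas phase on path 2, 0.4 kcal/mol, is lower than that on path 1, 5.0 kcal/mol. And what about the products at the end of each path? The reaction energy in electronic energy between the separate, relaxed molecules of the two sides at ωB97M-V/def2-TZVP//B3LYP-D3(BJ)/def2-SVP in the gas phase on path 2, -48.2 kcal/mol, is lower than that on path 1, -44.3 kcal/mol.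

How far along are the transition states? The bond orders are of Wiberg's kind, in the IAO basis and the charges are IAO charges, at B3LYP-D3(BJ)/def2-SVP. The transition state is early in both paths. In the calculation, the mean share of their change in bond order that the two forming bonds have made at the transition state of path 2, 20%, is smaller than that at the transition state of path 1, 30%. Inside path 2 the two new bonds differ: at the transition state of path 2, S6-C5 is less advanced than C1-C2. One further number describes how the two forming bonds keep pace on each path. The synchronicity at the transition state of path 2, 0.60, is smaller than that at the transition state of path 1, 0.87.

Where does the charge lie at these saddle points? On path 2, the alkene carbons show a charge of -0.18 e on C2 at the transition state of path 2 and a charge of 0.16 e on C5. On path 1, the same two carbons show a charge of -0.13 e on C2 at the transition state of path 1 and a charge of 0.13 e on C5. At the carbon end of the chain, the charge on C1 at the transition state of path 1, -0.07 e, is more negative than that at the transition state of path 2, -0.04 e. At the sulfur end, the charge on S6 at the transition state of path 1, 0.07 e, is more positive than that at the transition state of path 2, -0.03 e.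

Does the charge on S6 go along with the barrier here?

In this pair the lower barrier in electronic energy above the separated molecules at ωB97M-V/def2-TZVP//B3LYP-D3(BJ)/def2-SVP in the gas phase goes with the more negative charge on S6 at the transition state.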